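Begin at the reactant end of the path, where every bond still stands as drawn. The step on the page is `COC(=O)[C:9](C(C)=O)=[N+:8]=[N-:6].C[C:4]#[C:7]CC#N>>COC(=O)[C@@:9]1(C(C)=O)[N:8]=[N:6][C:7](CC#N)=[C:4]1C`. Read the left side with care. In the diazo compound, C9 carries an ester group and an acetyl group, and it is double-bonded to N8, which bears the formal positive charge; N8 is double-bonded in turn to N6, the terminal nitrogen, which bears the formal negative charge. The other molecule is an internal alkyne: C4 carries a methyl group, and C7 carries a methylene group that ends in a cyano group.

As drawn, from left to right, this step is a 1,3-dipolar cycloaddition of a diazo compound to an alkyne.

Now read the right side. The product holds a ring of five atoms, running C9, N8, N6, C7, C4 and back to C9. The ester and acetyl groups both stay on C9, the methyl group stays on C4, and the methylene group with its cyano group stays on C7. Every atom on the left is there on the right, and the two starting molecules have become one. Two bonds form: C9-C4 and N6-C7. As drawn, C9-N8 drops to a single bond and C4-C7 drops to a double bond. N8-N6 is drawn double on both sides.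

Each new bond can be followed by two readings, its length and its bond order, and by bond order is meant the Wiberg bond order in the IAO basis, by charge the IAO charge. For the energies, unless the sentence names something else, read every energy as electronic energy at B3LYP-D3(BJ)/def2-SVP in the gas phase and every barrier as measured from the complex of the two partners.

Look at the gaps C9-C4 and N6-C7: 26% of the way along the stretch of the path in which the bonds change, the electronic energy at B3LYP-D3(BJ)/def2-SVP in the gas phase lies 28.5 kcal/mol above the complex of the two partners; C9-C4 measures 2.41 Å (bond order 0.18), N6-C7 measures 2.21 Å (0.23).

Where does the transition state lie along this stretch? The transition state comes at 36% of the stretch of the path in which the bonds change.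

How high does that point stand? The calculation gives a 29.7 kcal/mol barrier in electronic energy above the complex of the two partners at B3LYP-D3(BJ)/def2-SVP in the gas phase. Beside it stands a 32.2 kcal/mol barrier in electronic energy above the complex of the two partners at ωB97M-V/def2-TZVP//B3LYP-D3(BJ)/def2-SVP in the gas phase.

How far have the two forming bonds come at that point? The two forming bonds have made 30% of their change in bond order at the transition state, on average: by that measure (under 40% early, over 60% late) it is early; where it lies on the way, in per cent of the stretch, is another measure.

Along the path the bonds change in one stage.

Look again at the same two pairs of atoms, C9-C4 and N6-C7: 99% of the way along the stretch of the path in which the bonds change, the electronic energy at B3LYP-D3(BJ)/def2-SVP in the gas phase lies 17.7 kcal/mol below the complex of the two partners; C9-C4 measures 1.58 Å (bond order 0.94), N6-C7 measures 1.46 Å (1.06).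

At 99% of that stretch the path is not yet at its end: the energy there lies 12.9 kcal/mol above the minimum at the product end of the path. The calculation finds a -30.6 kcal/mol reaction energy in electronic energy between the minima at the two ends of the path at B3LYP-D3(BJ)/def2-SVP in the gas phase.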